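The ring of reacting atoms at the saddle point of this step has six atoms, and the reaction is drawn as `[H]/[N:7]=[CH:1]\C.C=[C:3](C)[CH:6](N)[NH2:5]>>[H]/[N:5]=[CH:6]\N.C=[C:3](C)[CH:1](C)[NH2:7]`. In this step a carbon-carbon bond forms, a hydrogen-nitrogen bond forms, a carbon-carbon bond breaks, a hydrogen-nitrogen bond breaks, a carbon-nitrogen single bond becomes a double bond and a carbon-nitrogen double bond becomes a single bond; the steps of its class, steps that start from two molecules, taken from a public data set and computed anew, all share this pattern of bonds between the same elements. Membership goes by the changing bonds and by which of them share an atom, not by what else the molecules bear; the largest member has 10 non-hydrogen atoms. One partner is an imine: C1 carries a methyl group and a hydrogen and is double-bonded to N7, which carries one hydrogen. The other partner has two amino groups on the same carbon, C6. Besides these, C6 carries a hydrogen and the alkenyl carbon C3. The nitrogen of the reacting amino group is N5, which carries H5 and one further hydrogen. C3 carries a methyl group and a methylene end joined to it by a double bond. On the carbon side, C6-C3 breaks and C3-C1 forms. On the nitrogen side, N5-H5 breaks and H5-N7 forms. Between carbon and nitrogen, C6-N5 rises to a double bond and C1-N7 drops to a single bond. Two molecules result. In one, the new double bond joins C6 to N5, and N5 now bears a single hydrogen. In the other, C1 now bears the alkenyl carbon C3 through the new carbon-carbon bond, and N7 is an amino nitrogen bearing two hydrogens. Measured from the separated molecules, the two barriers share one level, B3LYP-D3(BJ)/def2-SVP in the gas phase, which also gave geometries and harmonic frequencies; in this class two molecules meet at the saddle point. No vibration is ever at rest; what all of them keep at absolute zero is the zero-point energy, and its change enters the barrier. For this step the calculation gives 51.0 kcal/mol in electronic energy and 48.9 kcal/mol with zero-point energy: its correction is -2.1 kcal/mol. 91 steps of the class are counted: their median correction is -1.6 kcal/mol, and four of five run from -3.0 kcal/mol to -0.1 kcal/mol; this step's correction lies inside that range. Taking 1.6 kcal/mol off the electronic barrier of each of these steps gave the one with zero-point energy to within 1.5 kcal/mol in at least four cases in five: the margin to keep. Here: 51.0 kcal/mol less 1.6 kcal/mol leaves 49.4 kcal/mol, against 48.9 kcal/mol computed: 0.5 kcal/mol apart, inside the margin. With the geometries unchanged, a better level, ωB97M-V/def2-TZVP, gives this step an electronic barrier of 63.3 kcal/mol.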